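`[CH3:5][OH:9].c1coc([C:7](C2CC2)=[O:1])c1`

The bonds that have to be made are H5-C7 and H9-O1, and those that have to be broken are H5-C5 and O9-H9, in the reaction `[CH3:5][OH:9].c1coc([C:7](C2CC2)=[O:1])c1>>[CH2:5]=[O:9].c1coc([C@H:7](C2CC2)[OH:1])c1`. The step drawn here, read from left to right, is an uncatalysed transfer of two hydrogens from an alcohol to a carbonyl group. The alcohol is methanol: its carbon C5 carries three hydrogens, H5 among them, and its oxygen O9 carries H9. The carbonyl compound is a ketone. Its carbonyl carbon C7 is double-bonded to O1 and carries two ring substituents: a furan ring, joined through the ring carbon next to the ring oxygen, and a cyclopropane ring. The furan ring has five atoms, four carbons and one oxygen; the cyclopropane ring has three carbons. Neither ring holds a labelled atom, and no bond of either ring stands among those that change. In the ketone, C7 and O1 bear no hydrogen. H5 passes from carbon to carbon: the H5-C5 bond breaks and the H5-C7 bond forms. H9 passes from oxygen to oxygen: the O9-H9 bond breaks and the H9-O1 bond forms. The two carbon-oxygen bonds remain and change their order: C5-O9, a single bond in methanol, rises to a double bond, and C7-O1 drops to a single bond. The products are formaldehyde, in which C5 bears the two remaining hydrogens, and a secondary alcohol, in which C7 now bears the former H5 and O1 is a hydroxyl oxygen bearing the former H9. C7 is a stereocentre of this alcohol, drawn as a single enantiomer. The geometries come from B3LYP-D3(BJ)/def2-SVP; the barriers, electronic energies in the gas phase, count from the separated molecules. 26.4 kcal/mol at B3LYP-D3(BJ)/def2-SVP, 35.0 kcal/mol at ωB97M-V/def2-TZVP: this step's barrier moves by +8.6 kcal/mol between the two. Of its class 92 steps are computed alike: for them that move has a median of +9.1 kcal/mol, and eight of ten lie between +8.6 kcal/mol and +9.9 kcal/mol: this step lies at the lower edge of that span. For a next step of this class computed alike: add the class's median to the barrier at B3LYP-D3(BJ)/def2-SVP and allow for 0.8 kcal/mol: in eight of ten or more of these steps the sum lay that near the barrier at ωB97M-V/def2-TZVP. On this step itself 26.4 kcal/mol with the median added gives 35.5 kcal/mol, 0.5 kcal/mol from the 35.0 kcal/mol at ωB97M-V/def2-TZVP: within that allowance; without the median added the miss is 8.6 kcal/mol; this step is one of the 92 steps counted.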